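The reaction is drawn as `CC(C)n1c(/C=C/C(=O)/[CH:4]=[CH:2]/c2nc3ccccc3n2C(C)C)nc2ccccc21.o1[cH:5][cH:1][cH:7][cH:3]1>>CC(C)n1c(/C=C/C(=O)[C@H:4]2[C@H:2](c3nc4ccccc4n3C(C)C)[C@@H:5]3O[C@H:3]2[CH:7]=[CH:1]3)nc2ccccc21`. The substrate is a ketone with an alkene on each side of its carbonyl group. C4 is bonded to the carbonyl carbon, and its double-bond partner C2 carries a heteroaryl ring with an isopropyl group on nitrogen. The furan is a five-membered ring with one oxygen. Its oxygen is bonded to C5 and C3, and C1 and C7 complete the ring between them. Two new bonds form, C2-C5 and C4-C3. In the product the oxygen bridges C5 and C3, C2-C4 falls to a single bond, and C1-C7 becomes double.

As drawn, the step is a Diels-Alder reaction.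

The forecaster saw the structures, the bonds that change, the method and the questions, and no number. The forecaster reasoned that the ketone would polarize the reacting alkene and make C2 its electrophilic end. It reasoned that the heteroaryl ring on C2 would pull the other way only mildly. The forecaster expected C2-C5 to be short at the saddle point and C4-C3 to be distinctly longer. The forecaster thought furan a poor diene since reaction would cost it aromatic stabilization. The forecaster reasoned that the alkene would lose extended conjugation between the heteroaryl ring, the double bond and the carbonyl group. The forecaster judged the ketone only a moderate activator. It reasoned that the substrate had no cationic or Lewis acid activation. In addition the forecaster judged that attraction between the two partners in the gas phase would add to the barrier. These effects should all add to the barrier.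

Behind both energies and geometries stands a neural network potential named OrbMol v2. The potential mimics ωB97M-V with def2-TZVPD. Geometries and energies both include a correction from a small network trained on similar steps at the potential's target DFT level. The measure is gas-phase electronic energy, from the two partners' complex.

How high is the climb? The calculation arrives at a barrier that comes to 23.2 kcal/mol. The blind guess of 24.0 kcal/mol for the barrier ended up 0.8 kcal/mol too high. The step comes with a reaction energy of -4.8 kcal/mol between the two end minima. One arrangement and conformer of the partners was followed, and a lower one is not ruled out.

Bond orders (Wiberg) and charges come from GFN2-xTB. How far have the bonds changed at the transition state? The two new bonds show a C2-C5 bond order of 0.40 at the transition state and a C4-C3 bond order of 0.32. The alkene of the substrate has a C2-C4 bond order of 1.37. The furan ring carries a C5-C1 bond order of 1.28, a C1-C7 bond order of 1.56 and a C7-C3 bond order of 1.31. The substrate has taken up electron density at the saddle point, and the furan has given up electron density at the saddle point.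

Now the distances. The bridged skeleton closes with C2-C5 at 1.57 Å at the end of the path and C4-C3 measuring 1.57 Å at the end of the path. The saddle point has C2-C5 of length 2.04 Å. The forecast of 2.05 Å for C2-C5 proved 0.01 Å too long. The computed structure also has C4-C3 of length 2.17 Å at the saddle. The forecast of 2.45 Å for C4-C3 ended up 0.28 Å too long. The carbonyl group on the alkene lies under the diene (endo), and the other approach is not told here.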